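In `Clc1ccc([N:6]=[N+:7]=[N-:4])cc1.FC(F)(F)OC[C:5]#[CH:9]>>FC(F)(F)OC[c:5]1[n:6](-c2ccc(Cl)cc2)[n:7][n:4][cH:9]1` two bonds have to form, N6-C5 and N4-C9, and none is drawn as breaking. Each new bond joins a nitrogen of the azide to a carbon of the alkyne, so a ring closes. N6 is the azide nitrogen attached to the chlorophenyl ring, and N4 is the terminal one. C5 carries the side chain, and C9 carries the hydrogen.

The trifluoromethoxy member uses the partner `[CH:9]#[C:5]COC(F)(F)F`, with the group on the methylene attached to C5. The difluoromethyl member uses `[CH:9]#[C:5]CC(F)F`, with its group on that methylene. The azide `[N-]=[N+]=Nc1ccc(Cl)cc1` serves in both. A methylene stands between the varied group and C5, and the group touches neither C5 nor C9 directly. What has to be known, then? Does a change at that distance reach the barrier at all? If it does, at which reacting atoms does it show?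

Energies come before anything else, and the level is ωB97M-V/def2-TZVP//B3LYP-D3(BJ)/def2-SVP in the gas phase, the energies are given in electronic energy and a barrier is counted from the separated molecules, unless something else is named. As for the height of the barrier, from the trifluoromethoxy member to the difluoromethyl member the barrier in electronic energy above the separated molecules at ωB97M-V/def2-TZVP//B3LYP-D3(BJ)/def2-SVP in the gas phase goes up by 1.5 kcal/mol, from 18.1 kcal/mol to 19.6 kcal/mol.

A pair of barriers leaves the saddle points themselves unseen, and their charges will be needed too: by bond order is meant the Wiberg bond order in the IAO basis, by charge the IAO charge, at B3LYP-D3(BJ)/def2-SVP. Where on the path does each saddle point stand? The transition state is early in both members.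

The methylene is attached to C5. The bond to ask about is therefore N6-C5. What does the varied group do to that distance? The two members are about the same in the N6-C5 distance, the charge on N6 and the charge on N4, all at the transition state.

The other new bond is N4-C9, at the alkyne end that carries the hydrogen. How long is it in each member? N4-C9 at the transition state of the difluoromethyl member, 2.10 Å, is longer than that bond at the transition state of the trifluoromethoxy member, 2.06 Å. And how do the two distances stand within one member? In the optimised structures, N6-C5 at the transition state of the trifluoromethoxy member, 2.27 Å, is longer than N4-C9, 2.06 Å, and N4-C9 at the transition state of the difluoromethyl member, 2.10 Å, is shorter than N6-C5, 2.25 Å.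

A distance is only half of what a sceptic asks for, and charge on the alkyne carbons remains to be checked. At the carbon attached to the methylene, the charge on C5 at the transition state of the difluoromethyl member, -0.01 e, is more positive than that at the transition state of the trifluoromethoxy member, -0.04 e. At the alkyne's terminal carbon the calculation places C9 with a charge of -0.19 e at the transition state of the trifluoromethoxy member, beside C9 with a charge of -0.21 e at the transition state of the difluoromethyl member.

Where does the step end? The products are `FC(F)(F)OCc1cnnn1-c1ccc(Cl)cc1` and `FC(F)Cc1cnnn1-c1ccc(Cl)cc1`. Between these two ends, the reaction energy in electronic energy between the separate, relaxed molecules of the two sides at ωB97M-V/def2-TZVP//B3LYP-D3(BJ)/def2-SVP in the gas phase for the difluoromethyl member, -71.1 kcal/mol, is higher than that for the trifluoromethoxy member, -73.8 kcal/mol.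

One check remains: how far does the barrier difference hang on the method? The barrier in electronic energy above the separated molecules at B3LYP-D3(BJ)/def2-SVP in the gas phase for the trifluoromethoxy member, 11.5 kcal/mol, is lower than that for the difluoromethyl member, 13.7 kcal/mol.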